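`CC/[CH:8]=[CH:7]/[CH:3]=[CH2:9].C=CC(=O)[CH:5]=[CH2:6]`

Student: What happens to the barrier of this ring closure when the ethyl group on C8 is replaced by a 2-furyl group?

Tutor: Let us begin with the drawing, here for the ethyl member: `CC/[CH:8]=[CH:7]/[CH:3]=[CH2:9].C=CC(=O)[CH:5]=[CH2:6]>>C=CC(=O)[C@H:5]1[CH2:9][CH:3]=[CH:7][C@@H:8](CC)[CH2:6]1`. C8 is one end of the diene and carries the ethyl group, while C9 at the other end is a bare methylene. On the ketone, C5 carries the carbonyl group and C6 is a methylene end; the second vinyl group beyond the carbonyl stays untouched. Two bonds form, C9-C5 and C8-C6, and the product holds a six-membered ring. C3-C7 rises to a double bond, while C9-C3, C7-C8 and C5-C6 drop to single bonds. The other member starts from the diene `[CH2:9]=[CH:3]/[CH:7]=[CH:8]/c1ccco1`. Its 2-furyl group stands on C8 in place of the ethyl group, directly on an atom that gains a bond.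

The forecaster reasoned that the ethyl group would be a weak donor. It reasoned that the 2-furyl group would conjugate with the diene and donate more strongly. The forecaster expected the ring of that group to pick up dispersion attraction in the endo arrangement. The forecaster expected some of the conjugation to be sacrificed at the transition state. The forecaster concluded that the 2-furyl member would have the lower barrier by a clear gap.

The level is ωB97M-V/def2-TZVP//B3LYP-D3(BJ)/def2-SVP in the gas phase, the energies are given in electronic energy and a barrier is counted from the separated molecules, unless something else is named. The blind forecast that the 2-furyl member would have the lower barrier does not hold: the barrier in electronic energy above the separated molecules at ωB97M-V/def2-TZVP//B3LYP-D3(BJ)/def2-SVP in the gas phase for the 2-furyl member, 16.1 kcal/mol, is higher than that for the ethyl member, 14.7 kcal/mol. Going from one member to the other, the barrier in electronic energy above the separated molecules at ωB97M-V/def2-TZVP//B3LYP-D3(BJ)/def2-SVP in the gas phase of the 2-furyl member lies 1.4 kcal/mol above that of the ethyl member. On the size of that gap, the blind forecast of 2.0 kcal/mol for the gap by which the 2-furyl member would lie below the other, both barriers taken in electronic energy above the separated molecules at ωB97M-V/def2-TZVP//B3LYP-D3(BJ)/def2-SVP in the gas phase, came out 3.4 kcal/mol too large.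

Now we can look inside the transition states. The bond orders are of Wiberg's kind, in the IAO basis and the charges are IAO charges, at B3LYP-D3(BJ)/def2-SVP. The group stands on C8. The next bond to ask about is C8-C6. C8-C6 at the transition state of the ethyl member, 2.08 Å, is shorter than that bond at the transition state of the 2-furyl member, 2.13 Å. Turning to the other end of the diene, C9-C5 at the transition state of the ethyl member, 2.47 Å, is longer than that bond at the transition state of the 2-furyl member, 2.31 Å. Inside the ethyl member, C8-C6 at the transition state of the ethyl member, 2.08 Å, is shorter than C9-C5, 2.47 Å. Put in terms of progress, at the transition state of the ethyl member, C9-C5 is less advanced than C8-C6. Inside the 2-furyl member, C8-C6 at the transition state of the 2-furyl member, 2.13 Å, is shorter than C9-C5, 2.31 Å. For the position along the path, the transition state is early in both members.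

Charges come next. On the carbon that carries the group, the charge on C8 at the transition state of the 2-furyl member, -0.12 e, is more negative than that at the transition state of the ethyl member, -0.09 e. For the remaining reacting carbons, the two members are about the same in the charge on C9, the charge on C5 and the charge on C6, all at the transition state.

Where the step ends, the reaction energy in electronic energy between the separate, relaxed molecules of the two sides at ωB97M-V/def2-TZVP//B3LYP-D3(BJ)/def2-SVP in the gas phase for the ethyl member, -45.6 kcal/mol, is lower than that for the 2-furyl member, -41.1 kcal/mol. For comparison, the barrier in electronic energy above the separated molecules at B3LYP-D3(BJ)/def2-SVP in the gas phase for the ethyl member, 8.4 kcal/mol, is lower than that for the 2-furyl member, 11.0 kcal/mol.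

Does the barrier go along with the C9-C5 distance at the transition state in this pair?

In this pair the lower barrier in electronic energy above the separated molecules at ωB97M-V/def2-TZVP//B3LYP-D3(BJ)/def2-SVP in the gas phase goes with the longer C9-C5 distance at the transition state.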